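`c1(c2CC[C@H]3c2c([C@H](CNC3)c2ccccc2)[c:9]c1OC[CH:6]=[CH2:1])O`

The one bond we have to make is C1-C9, and we write the step on the board as drawn: `c1(c2CC[C@H]3c2c([C@H](CNC3)c2ccccc2)[c:9]c1OC[CH:6]=[CH2:1])O>>O1c2[c:9](c3c4c(c2O)CC[C@@H]4CNC[C@@H]3c2ccccc2)[CH2:1][CH:6]C1`. As drawn, the step is a six-membered ring closure by an aryl radical onto an allyl group. Nothing on this drawing breaks. In the reactant, C1 and C6 share the double bond of the allyl group, with C1 as its terminal methylene and C6 joined to the methylene on oxygen; in the product, C1-C6 drops to a single bond. C9 is the ring carbon that carries the unpaired electron in the reactant. Its neighbours are the ring carbon bearing the allyl oxygen and the ring carbon attached to the carbon that holds the phenyl group. In the product, the unpaired electron stands on C6.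

Let us put the open questions on the board. How close are C1 and C9 in the transition structure? How much has the bond between C1 and C6 stretched there? How high does the barrier lie, and where does the step end?

We look at the saddle point, which has C1-C9 of length 2.32 Å in the transition state and C1-C6 measuring 1.34 Å at the saddle. We set the reactant next to it, with C1-C6 measuring 1.32 Å at the start of the path. On the other side, the product has C1-C9 at 1.52 Å at the product end of the path and C1-C6 measuring 1.48 Å in the path's last minimum.

Now to the energies: counting starts at the minimum at the start of the path, with gas-phase free energy (Grimme's treatment of low modes, at 298 K and 1 atm). The source of both energies and geometries is OrbMol v2 (a neural network potential). The computation finds an 8.2 kcal/mol barrier for this step. For the end of the step, we write down a -32.0 kcal/mol reaction energy, from the first minimum to the last. The barrier is that of one starting conformer. The potential imitates ωB97M-V/def2-TZVPD.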